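I read the groups on the reacting atoms in `CO[C:5]1=[CH:8][CH:6]=[CH:4]CC1.N#C[C:9]#[CH:3]>>CO[C@:5]12CC[C@H:4]([CH:6]=[CH:8]1)[CH:3]=[C:9]2C#N`. C5 carries a methoxy group. C9 carries a cyano group. C3 and C4 each carry one hydrogen. C5 and C4 are the two ends of a diene inside a six-membered ring. C9 and C3 are the two carbons of a triple bond. As drawn, from left to right, this step is a Diels-Alder reaction with an alkyne as the dienophile. Two bonds form: C5-C9 and C4-C3. C8-C6 rises to a double bond. C5-C8 drops to a single bond. C6-C4 drops to a single bond. C9-C3 drops to a double bond.

The forecaster reasoned that the methoxy oxygen would push electron density down the chain toward C4. It reasoned that the cyano group would make C3 the electrophilic end. It expected this pairing to bring the barrier below that of an unactivated diene and alkyne. It thought the ring would lock the diene in a reactive shape. It expected a negative reaction energy. It reasoned that three pi bonds would be traded for two new sigma bonds and one new pi bond.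

Now I want a number. Unless something else is named, barriers are counted from the separated molecules and given in electronic energy, in the gas phase, at ωB97M-V/def2-TZVP//B3LYP-D3(BJ)/def2-SVP. The calculation gives a barrier of 16.4 kcal/mol above the separated molecules, in electronic energy at ωB97M-V/def2-TZVP//B3LYP-D3(BJ)/def2-SVP in the gas phase. The blind forecast of 17.0 kcal/mol for the barrier in electronic energy above the separated molecules at ωB97M-V/def2-TZVP//B3LYP-D3(BJ)/def2-SVP in the gas phase turned out 0.6 kcal/mol too high, which counts as a hit.

I go through the kinds of energy one at a time. I bring in zero-point energy and reach a barrier of 17.6 kcal/mol above the separated molecules, in electronic energy with zero-point energy at ωB97M-V/def2-TZVP//B3LYP-D3(BJ)/def2-SVP in the gas phase. Enthalpy is next, and I read a barrier of 17.0 kcal/mol above the separated molecules, in enthalpy at ωB97M-V/def2-TZVP//B3LYP-D3(BJ)/def2-SVP in the gas phase. Free energy comes now, and I find a barrier of 29.0 kcal/mol above the separated molecules, in free energy (harmonic, 1 atm) at ωB97M-V/def2-TZVP//B3LYP-D3(BJ)/def2-SVP in the gas phase. The low modes get their own treatment, and I note a barrier of 29.3 kcal/mol above the separated molecules, in free energy (low modes after Grimme, 1 atm) at ωB97M-V/def2-TZVP//B3LYP-D3(BJ)/def2-SVP in the gas phase. The standard state of a free energy for a dissolved species fixes the reference concentration at which that species is counted, and a molar reference replaces a pressure reference. With the molar reference I have a barrier of 27.1 kcal/mol above the separated molecules, in free energy (harmonic, 1 M) at ωB97M-V/def2-TZVP//B3LYP-D3(BJ)/def2-SVP in the gas phase. With the low modes treated as before I have a barrier of 27.4 kcal/mol above the separated molecules, in free energy (low modes after Grimme, 1 M) at ωB97M-V/def2-TZVP//B3LYP-D3(BJ)/def2-SVP in the gas phase.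

I keep the geometries and change the levels. The barrier in electronic energy above the separated molecules in the gas phase, always with the saddle point and the minima on both sides as optimised at B3LYP-D3(BJ)/def2-SVP, comes to 7.8 kcal/mol at B3LYP-D3(BJ)/def2-SVP, 15.8 kcal/mol at B3LYP/6-31G(d), 6.2 kcal/mol at PBE0-D3(BJ)/def2-SVP, 8.6 kcal/mol at PBE0-D3(BJ)/def2-TZVP and 16.4 kcal/mol at ωB97M-V/def2-TZVP. I measure each one against the level of the geometry. In electronic energy in the gas phase, the change from B3LYP-D3(BJ)/def2-SVP to B3LYP/6-31G(d)//B3LYP-D3(BJ)/def2-SVP raises the barrier, counted from the separated molecules, by 8.0 kcal/mol. I go on to the next. In electronic energy in the gas phase, the change from B3LYP-D3(BJ)/def2-SVP to PBE0-D3(BJ)/def2-SVP//B3LYP-D3(BJ)/def2-SVP lowers the barrier, counted from the separated molecules, by 1.6 kcal/mol. I take one more. In electronic energy in the gas phase, the change from B3LYP-D3(BJ)/def2-SVP to PBE0-D3(BJ)/def2-TZVP//B3LYP-D3(BJ)/def2-SVP moves the barrier, counted from the separated molecules, by 0.8 kcal/mol: the two values count as about the same.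

The path ends at the product. I note a reaction energy that comes to -40.6 kcal/mol between the minima at the two ends of the path, in electronic energy at B3LYP-D3(BJ)/def2-SVP in the gas phase. I also have a reaction energy that comes to -45.1 kcal/mol between the minima at the two ends of the path, in electronic energy at ωB97M-V/def2-TZVP//B3LYP-D3(BJ)/def2-SVP in the gas phase. I write down a reaction energy that comes to -49.5 kcal/mol between the separate, relaxed molecules of the two sides, in electronic energy at ωB97M-V/def2-TZVP//B3LYP-D3(BJ)/def2-SVP in the gas phase. The blind forecast of -50.0 kcal/mol for the reaction energy in electronic energy between the separate, relaxed molecules of the two sides at ωB97M-V/def2-TZVP//B3LYP-D3(BJ)/def2-SVP in the gas phase turned out 0.5 kcal/mol too low, which counts as a hit.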